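`N[C:5](=O)[CH:2](C(O)[C:3](O)=[O:1])[NH2:6]`

Let us start with the bookkeeping, and you can check it against the drawing as we go. C3-C5 forms and O1-H6 forms; C2-C5 breaks and N6-H6 breaks. That makes two bonds made and two bonds given up in a single step. The whole change is `N[C:5](=O)[CH:2](C(O)[C:3](O)=[O:1])[NH2:6]>>[H]/[N:6]=[CH:2]/C(O)[C:3](O)([OH:1])[C:5](N)=O`.

What do these labels stand for? In the reactant `N[C:5](=O)[CH:2](C(O)[C:3](O)=[O:1])[NH2:6]`, C5 is the carbon of the primary amide group and it hangs on C2, the carbon that also bears the amino nitrogen N6. C3 is the carbon of the carboxylic acid group, and O1 is its doubly bonded oxygen. So the amide group leaves C2 and lands on C3, while H6 passes from N6 to O1. What is left where? C2-N6 rises to a double bond, and C3-O1 drops to a single bond. The product `[H]/[N:6]=[CH:2]/C(O)[C:3](O)([OH:1])[C:5](N)=O` thus carries an imine at one end, and C3 holds two hydroxyl groups beside the migrated amide group.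

How are the reacting atoms arranged at the saddle point? There they form a ring of six atoms: C2, C5, C3, O1, H6 and N6.

Now you need an energy, and an energy needs a convention. For everything that comes next, the level is B3LYP-D3(BJ)/def2-SVP in the gas phase and the energies are given in electronic energy, unless something else is named; a barrier is counted from the minimum at the reactant end of the path. The saddle point and the minima on both sides were optimised there; each other level is a single point on those geometries.

Two questions are open. What does a change of level do to the height of this barrier? And how high is it at each level?

Take the shifts to begin with. In electronic energy in the gas phase, the change from B3LYP-D3(BJ)/def2-SVP to M06-2X/def2-TZVP//B3LYP-D3(BJ)/def2-SVP raises the barrier, counted from the minimum at the reactant end of the path, by 4.3 kcal/mol. Then the third level: in electronic energy in the gas phase, the change from B3LYP-D3(BJ)/def2-SVP to ωB97M-V/def2-TZVP//B3LYP-D3(BJ)/def2-SVP raises the barrier, counted from the minimum at the reactant end of the path, by 4.2 kcal/mol.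

With the shifts in hand you can read the heights themselves, in the same order of levels: the barrier in electronic energy above the minimum at the reactant end of the path in the gas phase, always with the saddle point and the minima on both sides as optimised at B3LYP-D3(BJ)/def2-SVP, comes to 68.3 kcal/mol at B3LYP-D3(BJ)/def2-SVP, 72.6 kcal/mol at M06-2X/def2-TZVP and 72.5 kcal/mol at ωB97M-V/def2-TZVP.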